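`Clc1ccccc1[C:9]([O:7][CH2:4][C:8]#[CH:2])=[CH2:6]`

An ortho-chlorophenyl group sits on C9, and it is the only substituent on the six-atom chain C6, C9, O7, C4, C8, C2, whose other atoms bear hydrogen or nothing: `Clc1ccccc1[C:9]([O:7][CH2:4][C:8]#[CH:2])=[CH2:6]>>Clc1ccccc1[C:9](=[O:7])[CH2:6][CH:2]=[C:8]=[CH2:4]`. The step drawn here, read from left to right, is a propargyl Claisen-type [3,3]-sigmatropic rearrangement to an allene.

On the left stands an enol ether. O7 links C9, which is double-bonded to the methylene carbon C6, to the propargyl methylene carbon C4. C4 is joined to C8, which is triple-bonded to the terminal carbon C2, and C2 bears the one alkyne hydrogen. On the right stands an aryl ketone. C9 carries the aryl ring, a double bond to O7 and a single bond to C6, and O7 has C9 as its sole partner. C6 is now a methylene carbon between C9 and C2. C2 bears one hydrogen and belongs to the allene of C2, C8 and C4, with C4 as its terminal methylene carbon. One bond is new on the product side, C6-C2, and one is gone, O7-C4. C9-O7 rises to a double bond, and C6-C9 drops to a single bond. C4-C8 rises to a double bond, and C8-C2, triple in the reactant, is double in the product.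

Electronic energies in the gas phase are used throughout; by reaction energy is meant the difference between the reactant and the product, each at its lowest located minimum; both levels are run on one set of geometries, from B3LYP-D3(BJ)/def2-SVP. This step's reaction energy reads -21.8 kcal/mol at M06-2X/def2-TZVP and -24.7 kcal/mol at ωB97M-V/def2-TZVP: a shift of -2.9 kcal/mol. Among the 197 steps counted for this class, the median shift is -3.1 kcal/mol and eight of ten fall between -3.8 kcal/mol and -2.7 kcal/mol; among those counted, this step lies inside that span. With a further step of this class in hand, the class's rule gives its reaction energy at ωB97M-V/def2-TZVP as the one at M06-2X/def2-TZVP less 3.1 kcal/mol, allowing 0.7 kcal/mol, as far as that span reaches from the median; such a margin covers the move from one level to the other and says nothing of the error left at the second. For this step the rule yields -21.8 kcal/mol less 3.1 kcal/mol, that is -24.9 kcal/mol; at ωB97M-V/def2-TZVP the calculation gives -24.7 kcal/mol, a gap of 0.2 kcal/mol, inside the margin.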